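`Fc1c(F)c(F)c([C:3]([CH:5]=[C:1]=[O:2])=[O:4])c(F)c1F.CO[C:6]#[CH:7]>>CO[c:6]1[o:4][c:3](-c2c(F)c(F)c(F)c(F)c2F)[cH:5][c:1](=[O:2])[cH:7]1`

`Clc1cccc([C:3]([CH:5]=[C:1]=[O:2])=[O:4])c1.CO[C:6]#[CH:7]>>CO[c:6]1[o:4][c:3](-c2cccc(Cl)c2)[cH:5][c:1](=[O:2])[cH:7]1`

The two reactions drawn here belong to one class: read from left to right, each is a [4+2] cycloaddition of an alpha-oxoketene with an alkyne to a 4H-pyran-4-one.

The single change between the two structures is the aryl group on C3. The pentafluorophenyl member carries there a benzene ring with fluorine on all five free ring positions, and the 3-chlorophenyl member carries a benzene ring with one chlorine, meta to the ring carbon attached to C3. Each alpha-oxoketene holds a ketene unit of C5, C1 and O2, with C5 bonded to the ketone carbon C3, which bears O4. The partner in both reactions is a terminal alkyne: C6 bears a methoxy group and C7 bears a hydrogen. The atoms O4, C3, C5 and C1 make up the four-atom component of the cycloaddition, and C6 and C7 make up the two-atom component. Two bonds form, O4-C6 and C1-C7, and no bond breaks. O4-C3 drops to a single bond. C5-C1 drops to a single bond. C3-C5 rises to a double bond. C6-C7 changes from a triple to a double bond. The varied group thus sits on C3, an atom that neither gains nor loses a bond, and C3 stands next to O4, which gains the new bond to C6. Each product is a six-membered ring with one ring oxygen. Its ring runs O4, C3, C5, C1, C7, C6 and back to O4, with O2 as the carbonyl oxygen on C1, the methoxy group on C6 and the member's aryl group on C3.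

The kind of energy and the medium stay the same throughout: electronic energy, in the gas phase; each structure is the one optimised at B3LYP-D3(BJ)/def2-SVP, whatever the level of its energy; the two barriers have the same kind of zero: the separated molecules; two barriers that lie 1.0 kcal/mol or less apart count as too close to call. At M06-2X/def2-TZVP one finds a barrier of 8.1 kcal/mol for the pentafluorophenyl member and of 9.8 kcal/mol for the 3-chlorophenyl member; the gap is 1.7 kcal/mol, and the lower barrier is the pentafluorophenyl member's. At ωB97M-V/def2-TZVP, the pentafluorophenyl member has a barrier of 7.7 kcal/mol and the 3-chlorophenyl member one of 9.5 kcal/mol; the pentafluorophenyl member's is the lower by 1.8 kcal/mol. Going from M06-2X/def2-TZVP to ωB97M-V/def2-TZVP, the barrier of the pentafluorophenyl member moves by -0.4 kcal/mol, that of the 3-chlorophenyl member by -0.3 kcal/mol; the gap between the two, counted as the 3-chlorophenyl member's barrier less the pentafluorophenyl member's, changes from +1.7 kcal/mol to +1.8 kcal/mol, by 0.1 kcal/mol. For the 333 pairs counted in this class, which 229 reactions make up, the same change of level moves a barrier by 0.9 kcal/mol in the median and a pair's gap by 0.3 kcal/mol, sizes without sign; eight of ten gaps move by 0.5 kcal/mol or less; counted over the 231 pairs whose gap is called at M06-2X/def2-TZVP: the same order at ωB97M-V/def2-TZVP in 212, the other order in none, too close to call in 19; the count takes in this pair too. Turning to a further pair of the class, the gap at M06-2X/def2-TZVP carries over to ωB97M-V/def2-TZVP as it is, within 0.5 kcal/mol in eight cases of ten; a single barrier is another matter: its median move, 0.9 kcal/mol, is at least twice the gap's, 0.3 kcal/mol; how true either level is lies outside these numbers. Here the gap moves by 0.1 kcal/mol, which is within the allowance of 0.5 kcal/mol; and the order stands: the lower barrier is the pentafluorophenyl member's at M06-2X/def2-TZVP and at ωB97M-V/def2-TZVP.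

How often such an estimate holds was counted on some computed cases of the class; for further cases it may hold less often.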